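Start with what hangs on the reacting atoms in `C[N:1]([CH2:9][CH:8]=[CH2:7])[C:6](c1ccccn1)=[CH2:5]`. N1 carries a methyl group, the allyl chain that begins at C9, and the enamine carbon C6. C6 bears a pyridyl ring and a double bond to the methylene end C5. The allyl chain runs from C9 through C8 to the terminal methylene C7. On going to `C/[N:1]=[C:6](\c1ccccn1)[CH2:5][CH2:7][CH:8]=[CH2:9]`, C5-C7 forms and N1-C9 breaks. The reacting atoms make a ring of six atoms at the transition state, in a chair shape.

The forecaster expected the step to release energy. It reasoned that a carbon-carbon single bond would replace a weaker carbon-nitrogen single bond, and that an imine should be the more stable partner of an enamine. The forecaster thought the pyridyl ring would stay conjugated with C6 on both sides, so that this gain should remain whole. On the climb, the forecaster reasoned that the nitrogen lone pair would be pulled out of the enamine on the way up, and that a fairly strong single bond to a saturated carbon would have to go. It thought the push from C5 toward C7 and the pyridyl ring should bring the barrier somewhat below that of the unsubstituted parent.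

A word on conventions: the level is ωB97M-V/def2-TZVP//B3LYP-D3(BJ)/def2-SVP in the gas phase and the energies are given in electronic energy, unless something else is named; a barrier is counted from the reactant at its lowest located minimum. For this chair saddle point the calculation finds a barrier of 38.5 kcal/mol in electronic energy above the reactant at its lowest located minimum at ωB97M-V/def2-TZVP//B3LYP-D3(BJ)/def2-SVP in the gas phase. The blind forecast of 29.0 kcal/mol for the barrier in electronic energy above the reactant at its lowest located minimum at ωB97M-V/def2-TZVP//B3LYP-D3(BJ)/def2-SVP in the gas phase lies 9.5 kcal/mol under the calculated value. The two sides of the equation are separated by a -6.6 kcal/mol reaction energy in electronic energy between the separate, relaxed molecules of the two sides at ωB97M-V/def2-TZVP//B3LYP-D3(BJ)/def2-SVP in the gas phase. On that count, the blind forecast of -18.0 kcal/mol for the reaction energy in electronic energy between the separate, relaxed molecules of the two sides at ωB97M-V/def2-TZVP//B3LYP-D3(BJ)/def2-SVP in the gas phase lies 11.4 kcal/mol under the calculated value.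

That is one way of quoting the barrier, and the same saddle point carries others. With vibrations included, going from electronic energy to electronic energy with zero-point energy at B3LYP-D3(BJ)/def2-SVP in the gas phase lowers the barrier, counted from the reactant at its lowest located minimum, by 1.3 kcal/mol. Going from electronic energy to enthalpy at B3LYP-D3(BJ)/def2-SVP in the gas phase lowers the barrier, counted from the reactant at its lowest located minimum, by 1.7 kcal/mol. The thermal treatment then yields a barrier of 38.1 kcal/mol in free energy (harmonic, 1 atm) above the reactant at its lowest located minimum at ωB97M-V/def2-TZVP//B3LYP-D3(BJ)/def2-SVP in the gas phase. The treatment of low modes after Grimme places each vibration's entropy between that of a harmonic oscillator and that of a free rotor, nearer the rotor the softer the vibration, while zero-point energy and enthalpy stay harmonic. Handled this way, the step has a barrier of 37.7 kcal/mol in free energy (low modes after Grimme, 1 atm) above the reactant at its lowest located minimum at ωB97M-V/def2-TZVP//B3LYP-D3(BJ)/def2-SVP in the gas phase. With the harmonic treatment and the other standard state, the result is a barrier of 38.1 kcal/mol in free energy (harmonic, 1 M) above the reactant at its lowest located minimum at ωB97M-V/def2-TZVP//B3LYP-D3(BJ)/def2-SVP in the gas phase.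

Next, the same geometries with other methods: the barrier in electronic energy above the reactant at its lowest located minimum in the gas phase, always with the saddle point and the minima on both sides as optimised at B3LYP-D3(BJ)/def2-SVP, comes to 34.1 kcal/mol at B3LYP-D3(BJ)/def2-SVP, 36.6 kcal/mol at M06-2X/6-31G(d), 39.1 kcal/mol at ωB97X-D/def2-TZVP and 38.5 kcal/mol at ωB97M-V/def2-TZVP. As shifts, set against B3LYP-D3(BJ)/def2-SVP, M06-2X/6-31G(d)//B3LYP-D3(BJ)/def2-SVP raises the barrier, counted from the reactant at its lowest located minimum, by 2.5 kcal/mol, both in electronic energy in the gas phase. Likewise, set against B3LYP-D3(BJ)/def2-SVP, ωB97X-D/def2-TZVP//B3LYP-D3(BJ)/def2-SVP raises the barrier, counted from the reactant at its lowest located minimum, by 5.1 kcal/mol, both in electronic energy in the gas phase.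

The solvent models come at the end. For the polar medium, going from the gas phase to the SMD (solvation model based on density) continuum model of acetonitrile at B3LYP-D3(BJ)/def2-SVP, in electronic energy, moves the barrier, counted from the reactant at its lowest located minimum, by 0.1 kcal/mol, which counts as about the same. For the other medium, going from the gas phase to the SMD (solvation model based on density) continuum model of toluene at B3LYP-D3(BJ)/def2-SVP, in electronic energy, moves the barrier, counted from the reactant at its lowest located minimum, by 0.3 kcal/mol, which counts as about the same.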